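I start with what is drawn. The reactant is `CC(C)(C)O[C:8]([CH2:2][O:9][CH:5]=[CH2:4])=[CH2:7]`. C8 carries a tert-butoxy group. C8 is doubly bonded to the methylene end C7 and singly bonded to the methylene C2. C2 hangs on O9. O9 is bonded to C5, and C5 is doubly bonded to the terminal methylene C4. I have a vinyl ether on one side of O9 and an allyl unit on the other side, with the tert-butoxy group on the middle carbon of that allyl unit.

Now the product, `CC(C)(C)O[C:8](=[CH2:2])[CH2:7][CH2:4][CH:5]=[O:9]`. C7 is joined to C4. O9 is no longer attached to C2. I go through the bonds one at a time. C4-C7 forms. O9-C2 breaks. C5-O9 rises to a double bond, and that makes an aldehyde. C2-C8 rises to a double bond. C4-C5 drops to a single bond. C8-C7 drops to a single bond. The tert-butoxy group stays on C8 throughout.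

I count the reacting atoms: C4, C5, O9, C2, C8, C7. At the transition state these form a ring of six atoms, and its shape is a chair.

My questions are these. Where on the path does the transition state lie? How far have C4-C7 and O9-C2 each come there? Do the bonds change in one go, or is there a pause? How high is the barrier?

I need a measure of how far a bond has come, and here the bond orders are of Wiberg's kind, in the IAO basis. I need a convention for the energies as well: barriers are counted from the minimum at the reactant end of the path; unless something else is named they are given in electronic energy, in the gas phase, at B3LYP-D3(BJ)/def2-SVP.

I take the course of the path as a whole. Along the path the bonds change in one stage. That commits me to a single saddle point to locate. In the calculation, the transition state comes at 39% of the stretch of the path in which the bonds change. As for its character, judged by how far the bond changes have come, the transition state is central.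

Next I look at the two sigma bonds at that saddle point. The computed bond orders say that at the transition state, C4-C7 is less advanced than O9-C2. I want a mark for each of them on the path. For the carbon-oxygen bond, O9-C2 is half changed at 38% of the stretch of the path in which the bonds change. For the carbon-carbon bond, C4-C7 is half changed at 54% of that stretch.

Now the height. The climb to the saddle point is a barrier in electronic energy above the minimum at the reactant end of the path at B3LYP-D3(BJ)/def2-SVP in the gas phase that comes to 27.4 kcal/mol. On the same geometry, the second method yields a barrier in electronic energy above the minimum at the reactant end of the path at ωB97M-V/def2-TZVP//B3LYP-D3(BJ)/def2-SVP in the gas phase that comes to 33.0 kcal/mol.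

I walk on past the top. What do the C4 to C7 distance and the O9 to C2 distance look like just beyond it? The computed path shows that at 49% of the stretch of the path in which the bonds change the electronic energy at B3LYP-D3(BJ)/def2-SVP in the gas phase is 26.0 kcal/mol above the minimum at the reactant end of the path, with C4-C7 at 2.28 Å (bond order 0.42), O9-C2 at 2.01 Å (0.32).

One place is left to inspect, the product end. There I look at whether C4 and C7 stand at bonding distance, where O9 stands relative to C2, and where the energy lies relative to my starting minimum. Close to the end of the stretch, at 96% of that stretch the energy is -5.3 kcal/mol, with C4-C7 at 1.68 Å (bond order 0.91), O9-C2 at 2.40 Å (0.05).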